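For the step `CCC[C:9]#[C:1][CH2:6][N+:7](C)(C)[O-:2]>>CCC[C:9](=[C:1]=[CH2:6])[O:2][N:7](C)C`, which bonds change, and what is its barrier? The bond C9-O2 has to be made and the bond C6-N7 has to be broken. The step drawn here, read from left to right, is a [2,3] shift of propargylamine N-oxides to O-allenyl hydroxylamines. The reactant carries two formal charges: plus on N7 and minus on O2, and O2 is bonded to N7 alone. N7 has four neighbours: O2, two methyl groups and the methylene carbon C6. C6 is joined to C1, and C1 and C9 are the two carbons of the triple bond; C1 bears no hydrogen, and C9 bears the unbranched propyl chain. The bonding between C6 and C9 changes in the same step: C9-C1 drops from a triple to a double bond, and C1-C6 rises to a double bond. What is new in the product is the allenyl unit of C9, C1 and C6, in which C1 stands between two double bonds and C6 is a terminal methylene. C9 now bears O2 as well as the propyl chain, and O2 links C9 to N7. N7, now bonded to O2 and two methyl groups, is a neutral amine nitrogen, and neither N7 nor O2 carries a formal charge. Both barriers start from the reactant at its lowest located minimum; B3LYP-D3(BJ)/def2-SVP is the level of geometries, harmonic frequencies and energies alike; the gas is ideal, 1 atm, 298.15 K; in this class one molecule passes through the saddle point. The Gibbs free energy of activation is the electronic barrier plus the changes in zero-point energy and thermal enthalpy, plus the entropy term, which is minus the temperature times the change in entropy. A correction of -1.0 kcal/mol leads from this step's barrier of 13.4 kcal/mol in electronic energy to 12.4 kcal/mol in free energy. 36 steps counted for the class: a median correction of -1.8 kcal/mol, four in five between -2.1 kcal/mol and -0.8 kcal/mol; this step's correction lies inside that range. To estimate a further step of this class, take 1.8 kcal/mol off its electronic barrier and expect to be within 1.0 kcal/mol, as for at least four in five counted steps. Tried on this step: 13.4 kcal/mol with 1.8 kcal/mol taken off comes to 11.6 kcal/mol; the calculation gives 12.4 kcal/mol: 0.8 kcal/mol off, inside the margin. On the same geometries the more reliable ωB97M-V/def2-TZVP gives this step an electronic barrier of 23.0 kcal/mol.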